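`c1ccc([C:9]#[N+:8][CH2-:6])cc1.C[C:5]#[C:2]CC#N>>C[C:5]1=[C:2](CC#N)[C:9](c2ccccc2)=[N:8][CH2:6]1`

`C[C:9]#[N+:8][CH2-:6].C[C:5]#[C:2]CC#N>>C[C:9]1=[N:8][CH2:6][C:5](C)=[C:2]1CC#N`

Read from left to right, both reactions drawn here are of one class: each is a 1,3-dipolar cycloaddition of a nitrile ylide to an alkyne.

Same alkyne in the phenyl member and the methyl member, and the same three-atom chain on the ylide side. The alkyne has its triple bond between C2 and C5; C5 carries a methyl group, and C2 carries a methylene group that links on to a cyano group. The ylide chain runs C9, N8, C6: C9 is triple-bonded to N8, N8 has the formal positive charge, and C6 is a methylene end with the formal negative charge. Two bonds form, C9-C2 and C6-C5, and no bond breaks as drawn. C2-C5 is drawn triple in the alkyne and double in the product, and the carbon-nitrogen bond of the ylide is likewise drawn triple and then double. The cyano group is a bystander in the drawing, two atoms away from C2.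

The one changed group is the substituent on C9: a phenyl ring in the phenyl member, a methyl group in the methyl member. It sits directly on a reacting atom, the carbon that takes on the new bond C9-C2.

Each product is a five-membered ring with one nitrogen and two double bonds. Going round the ring: C9 double-bonded to N8, then C6 as a ring methylene, then C5 double-bonded to C2, and C2 closes back to C9.

The barriers are given in electronic energy, in the gas phase; the zero of both barriers is the separated molecules; the geometries come from B3LYP-D3(BJ)/def2-SVP for both levels; which barrier is the lower is said only for gaps over 1.0 kcal/mol.

For the phenyl member the barrier at B3LYP/def2-SVP is 13.3 kcal/mol, for the methyl member it is 11.9 kcal/mol; between the two lies a gap of 1.4 kcal/mol, the methyl member being the lower.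

At B3LYP-D3(BJ)/def2-SVP the calculation gives 5.1 kcal/mol for the phenyl member and 4.5 kcal/mol for the methyl member, a gap of 0.6 kcal/mol: too close to call.

Between B3LYP/def2-SVP and B3LYP-D3(BJ)/def2-SVP the two barriers move by -8.2 kcal/mol (the phenyl member) and -7.4 kcal/mol (the methyl member); the gap between the two, counted as the methyl member's barrier less the phenyl member's, changes from -1.4 kcal/mol to -0.6 kcal/mol, by 0.8 kcal/mol.

Taking the counted pairs of the class together, 260 pairs of 262 reactions, a single barrier moves by a median of 6.0 kcal/mol, the gap of a pair by a median of 0.7 kcal/mol, signs left aside; eight of ten gaps stay within 2.0 kcal/mol; of the 144 pairs whose gap is called at B3LYP/def2-SVP, the order at B3LYP-D3(BJ)/def2-SVP is the same in 109, the reverse in 15 and too close to call in 20; the class's count takes in this pair too.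

Where a further pair of the class comes in, the estimate of the gap at B3LYP-D3(BJ)/def2-SVP is the gap at B3LYP/def2-SVP, to within 2.0 kcal/mol in eight cases of ten; against a gap's 0.7 kcal/mol, a barrier's own median move is 6.0 kcal/mol: twice as much or more; these numbers are on the change of level alone, not on how true either level is.

With 0.8 kcal/mol, the move of this pair's gap lies within the allowance of 2.0 kcal/mol; the pair's order, called at B3LYP/def2-SVP, comes too close to call at B3LYP-D3(BJ)/def2-SVP.

How often such an estimate holds was counted on some computed cases of the class; for further cases it may hold less often.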